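`COC(=O)c1ccc([N:3]2[CH2:2][CH2:1][C:5]2=O)cc1`

The bonds that have to be broken are C1-C5 and C2-N3, and the bonds that change their order are C1-C2 and N3-C5, all four of them within the reaction `COC(=O)c1ccc([N:3]2[CH2:2][CH2:1][C:5]2=O)cc1>>COC(=O)c1ccc([N:3]=[C:5]=O)cc1.[CH2:2]=[CH2:1]`.

As drawn, from left to right, this step is a [2+2] cycloreversion of a beta-lactam to an alkene and an isocyanate.

The reactant `COC(=O)c1ccc([N:3]2[CH2:2][CH2:1][C:5]2=O)cc1` holds one four-membered ring, made up of N3, C2, C1 and C5. N3 is the lactam nitrogen, and it has three bonds: to C2, to C5 and to a carbon atom of a benzene ring. That benzene ring has two substituents, the lactam nitrogen at one position and a methyl ester group at the position para to it. The ester group is attached to no reacting atom; the atoms between it and N3 are those of the benzene ring. C5 is the carbonyl carbon of the lactam, with a double bond to an oxygen atom outside the ring and single bonds to N3 and C1. C1 and C2 are methylene carbons, each bearing two hydrogen atoms, and a single bond joins them.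

From left to right, C1-C5 breaks and C2-N3 breaks. These two bonds share no atom, and the ring is lost. The right side holds two separate molecules, each with a new double bond. C1-C2 rises to a double bond in ethene, `[CH2:2]=[CH2:1]`. N3-C5 rises to a double bond in the isocyanate `COC(=O)c1ccc([N:3]=[C:5]=O)cc1`, where C5 now bears two double bonds, one to N3 and one to its oxygen atom, and N3 bears the benzene ring and C5 alone. The benzene ring and the methyl ester group stand unchanged in the isocyanate.

In this class one molecule passes through the saddle point; level, geometries and harmonic frequencies: B3LYP-D3(BJ)/def2-SVP, gas phase; both barriers count from the reactant at its lowest located minimum.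

Vibrations keep half a quantum each even at absolute zero: the zero-point energy; its change on the way to the saddle point goes into the barrier.

58.5 kcal/mol in electronic energy, 55.1 kcal/mol with zero-point energy: a correction of -3.4 kcal/mol.

In the 43 reactions counted for this class the median correction is -3.3 kcal/mol, four in five from -3.5 kcal/mol to -2.5 kcal/mol.

For a further reaction of the class: its electronic barrier less 3.3 kcal/mol, margin 0.8 kcal/mol: enough in at least four of five counted reactions.

What the median correction gives here, 55.2 kcal/mol, misses the computed 55.1 kcal/mol by 0.1 kcal/mol: inside the margin.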